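The question is which bonds change in `Fc1ccc([N+:9]#[C-:8])cc1.C[c:11]1[n:7][n:1][c:3](C)[n:5][n:10]1>>C[C@@:11]12/[C:8](=[N:9]\c3ccc(F)cc3)[C@@:3](C)([N:1]=[N:7]1)[N:5]=[N:10]2`, how high the barrier is and what the transition state looks like.

On seeing the structures, the forecaster thought that C8 could use a lone pair and an empty orbital in the same place to reach both ring carbons. As drawn, from left to right, this step is a [4+1] cycloaddition of an isocyanide to a 1,2,4,5-tetrazine. Partner A is `[C-:8]#[N+:9]c1ccc(F)cc1`, which bears C8 and N9, and partner B is `C[c:11]1[n:7][n:1][c:3](C)[n:5][n:10]1`, which bears N1, C3, N5, N7, N10 and C11. The ring of partner B has six atoms, with C3 and C11 across from each other, each bearing a methyl group. Two bonds form, C8-C11 and C8-C3, both to the same carbon. C11-N7, C11-N10, N5-C3 and C3-N1 each drop to a single bond, while N1-N7 and N10-N5 each rise to a double bond. C8-N9 drops from a triple bond to a double bond, and N9 bears the fluorophenyl group.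

The forecaster reasoned that the ring was strongly electron-poor and that the lone pair of C8 should lead. It reasoned that C8 would attack one ring carbon and that the other bond would lag as the isocyanide bent and the ring puckered. The forecaster thought that the two ring carbons were equivalent, so any unevenness should come from the isocyanide. The forecaster argued that the methyl groups would disfavour a perfectly symmetric approach. C8-C11 should be the shorter forming bond, and C8-C3 should be the longer one. The forecaster concluded that the ring would stay nearly flat and that the transition state would be central. The forecaster expected the barrier to come from the lost stabilisation of the ring and from bending the linear isocyanide.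

Now to the calculation. The saddle point of this step has a single imaginary frequency of 318i cm-1. Of the stretching of the two forming bonds in the imaginary mode, C8-C11 makes up 54%, and of the stretching of the two forming bonds in the imaginary mode, C8-C3 makes up 46%.

How long are the forming bonds at that point? The optimised structure has C8-C11 at 2.03 Å at the transition state. For that bond, the forecast of 2.10 Å for C8-C11 is 0.07 Å longer than the calculated value and counts as a hit. On the opposite side of the ring, the computed geometry places C8-C3 at 2.06 Å. The forecast of 2.55 Å for C8-C3 is 0.49 Å longer than the calculated value. The path ends with C8-C11 at 1.57 Å at the product end of the path and C8-C3 at 1.55 Å.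

Charges are IAO charges and bond orders are Wiberg bond orders in the IAO basis, at B3LYP-D3(BJ)/def2-SVP. How far have the new bonds come? The saddle point carries a bond order of 0.39 for C8-C11 at the transition state and a bond order of 0.37 for C8-C3. C8-C11 stands at 45% of its change in bond order, and C8-C3 stands at 42% of its change in bond order. On average the two forming bonds stand at 43% of their change in bond order. The blind forecast that the transition state would be central holds: the saddle point is central.

What of the bonds already present? The nitrogen pairs of the ring carry a bond order of 1.61 for N1-N7 at the transition state and a bond order of 1.60 for N10-N5. Partner A contributes a bond order of 2.42 for C8-N9.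

How is the charge shared out along the way? The atom that receives both new bonds runs from -0.10 e on C8 at the reactant end of the path to 0.08 e on C8 at the transition state. Partner A has given up 0.17 e of charge at the transition state, and partner B has taken up 0.17 e of charge at the transition state. Turning to the frontier orbitals, the gap from the HOMO of partner B to the LUMO of partner A at B3LYP-D3(BJ)/def2-SVP, 4.8 eV, is larger than the gap from the HOMO of partner A to the LUMO of partner B at B3LYP-D3(BJ)/def2-SVP, 4.4 eV.

What remains is the energy. Barriers are counted from the separated molecules; unless something else is named they are given in electronic energy, in the gas phase, at ωB97M-V/def2-TZVP//B3LYP-D3(BJ)/def2-SVP. For the step as a whole, the calculation arrives at a reaction energy in electronic energy between the separate, relaxed molecules of the two sides at ωB97M-V/def2-TZVP//B3LYP-D3(BJ)/def2-SVP in the gas phase that comes to -8.7 kcal/mol. The climb can be split between the partners: the 0.0 kcal/mol of electronic energy to distort partner A, the 31.3 kcal/mol of electronic energy to distort partner B and the electronic interaction energy of -17.4 kcal/mol between them add up to the barrier of 13.9 kcal/mol in electronic energy above the separated molecules at B3LYP-D3(BJ)/def2-SVP in the gas phase. At this level, the guess that part of the barrier would come from bending the isocyanide does not hold. The calculation puts the climb at an 18.0 kcal/mol barrier in electronic energy above the separated molecules at ωB97M-V/def2-TZVP//B3LYP-D3(BJ)/def2-SVP in the gas phase. The blind forecast of 21.0 kcal/mol for the barrier in electronic energy above the separated molecules at ωB97M-V/def2-TZVP//B3LYP-D3(BJ)/def2-SVP in the gas phase lies 3.0 kcal/mol over the calculated value.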